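One bond has to form and one has to break in `CC[S@:9](=O)[O:7][CH2:2][C:8]#[C:3]c1ccc(Cl)cc1>>CC[S:9](=O)(=[O:7])[C:3](c1ccc(Cl)cc1)=[C:8]=[CH2:2]`: C3-S9 forms and C2-O7 breaks. The step drawn here, read from left to right, is a [2,3] rearrangement of a propargyl sulfinate to an allenyl sulfone. Now read the atoms around those two bonds. C2 is the methylene carbon, and O7 links it to the sulfur S9. S9 also carries the ethyl group and a second oxygen. C8 and C3 are the two alkyne carbons, and C3 bears the chlorophenyl ring. Compare the two sides of the drawing and you see more changing in the same step: C8-C2 rises to a double bond, O7-S9 rises to a double bond, and C3-C8 drops from a triple to a double bond.

So what do you need to ask? Does the chain pass through an intermediate on its way? Does S9 reach C3 while O7 still holds on to C2? And which of the two bonds has come further at the saddle point?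

Take the path itself: the path runs in one stage. At the transition state, S9, O7, C2, C8 and C3 form a ring of five atoms. The optimised structure there has C3-S9 at 1.95 Å and C2-O7 at 1.64 Å at the transition state. Compare the ends: the breaking bond starts from C2-O7 measuring 1.43 Å at the reactant end of the path, and the forming bond ends at C3-S9 measuring 1.83 Å at the product end of the path.

How far has each bond come? Here, by bond order is meant the Wiberg bond order in the IAO basis, by charge the IAO charge. C3-S9 has made 85% of its change in bond order at the transition state, while C2-O7 has made 30% of its change in bond order. Along the path C2-O7 lags behind C3-S9. Where does that put the saddle point between reactant and product? The saddle point is central, and the two forming and breaking bonds have made 57% of their change in bond order on average at the transition state.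

And where does charge go as the new bond forms? For the sulfur the calculation has 1.22 e on S9 at the reactant end of the path, next to 1.65 e on S9 at the transition state. For its carbon partner the values are -0.01 e on C3 at the reactant end of the path, next to -0.20 e on C3 at the transition state.

Now, how high is the climb? Unless the sentence names something else, read every energy as electronic energy at B3LYP-D3(BJ)/def2-SVP in the gas phase and every barrier as measured from the reactant at its lowest located minimum. For this step the calculation gives a barrier of 33.7 kcal/mol above the reactant at its lowest located minimum, in electronic energy at B3LYP-D3(BJ)/def2-SVP in the gas phase. And where does the step end? The computed path closes with a reaction energy that comes to 0.9 kcal/mol between the reactant and the product, each at its lowest located minimum, in electronic energy at B3LYP-D3(BJ)/def2-SVP in the gas phase. Oxidised sulfur needs a larger basis than def2-SVP. With the geometries unchanged, a better level, ωB97M-V/def2-TZVP, gives this step a barrier of 28.0 kcal/mol. For steps of this kind ωB97M-V/def2-TZVP puts the reaction energy about 12 kcal/mol lower than B3LYP-D3(BJ)/def2-SVP does, which would make it about -11 kcal/mol for this step. In electronic energy the step is therefore downhill, not uphill.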